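Student: If a paper quotes a barrier for this ring closure, how far does that number depend on the level it was taken at?

Tutor: Let us look at the molecule before any number. The reactant is `C/[C:9](N)=[C:1](/N)[N:6]=[C:5](N)N`. C9 carries a methyl group and an amino group and is drawn with a double bond to C1. C1 bears an amino group of its own and is joined by a single bond to N6. N6 in turn is drawn with a double bond to C5, and C5 holds two amino groups. So C9, C1, N6 and C5 make a chain of four atoms with two double bonds, and every carbon in it has nitrogen attached.

The product is `C[C:9]1(N)[C:5](N)(N)[N:6]=[C:1]1N`. The two ends of the chain have met: C5-C9 forms. Within the chain, C1-C9 drops to a single bond, C1-N6 rises to a double bond, and C5-N6 drops to a single bond. At the saddle point the reacting atoms form a ring of four atoms.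

The saddle point and the minima on both sides of it were optimised at B3LYP-D3(BJ)/def2-SVP, and every other level is a single point on those structures. What does leaving out the dispersion term do to the barrier? What does going to the other level do? And how high is the barrier in each case?

A convention comes before the energies: unless something else is named, an energy here is an electronic energy at B3LYP-D3(BJ)/def2-SVP in the gas phase, and a barrier is counted from the minimum at the reactant end of the path.

On the dispersion term, at B3LYP-D3(BJ)/def2-SVP, in electronic energy, the D3(BJ) dispersion term moves the barrier, counted from the minimum at the reactant end of the path, by 0.7 kcal/mol, which counts as about the same.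

For the remaining level, set against B3LYP-D3(BJ)/def2-SVP, ωB97M-V/def2-TZVP//B3LYP-D3(BJ)/def2-SVP moves the barrier, counted from the minimum at the reactant end of the path, by 0.6 kcal/mol, which counts as about the same, both in electronic energy in the gas phase.

Now the barriers themselves for the closure of C5-C9: keeping the structures of the saddle point and of the minima on both sides as B3LYP-D3(BJ)/def2-SVP gave them, the barrier in electronic energy above the minimum at the reactant end of the path in the gas phase is 38.8 kcal/mol at B3LYP-D3(BJ)/def2-SVP, 39.5 kcal/mol at B3LYP/def2-SVP and 39.4 kcal/mol at ωB97M-V/def2-TZVP.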